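`O=C[C:4]1=[C:8](C(F)(F)F)[C@@H:2]2CC[C@H:1]1[C:6]2=[O:7]>>O=C[C:4]1=[CH:1]CC[CH:2]=[C:8]1C(F)(F)F.[C-:6]#[O+:7]`

`CCC[C:4]1=[C:8](C(F)(F)F)[C@H:2]2CC[C@@H:1]1[C:6]2=[O:7]>>CCC[C:4]1=[CH:1]CC[CH:2]=[C:8]1C(F)(F)F.[C-:6]#[O+:7]`

As drawn, from left to right, either reaction is a cheletropic loss of carbon monoxide from a cyclic ketone to a diene.

The one change between the two structures is the group on C4: the formyl member carries a formyl group there, the propyl member a propyl group. All other atoms are connected alike in the two reactants. Each reactant is a bridged bicyclic ketone, a six-membered carbocycle whose two opposite ring carbons are spanned by a one-carbon carbonyl bridge. The carbonyl carbon C6, double-bonded to O7, is joined to the bridgehead carbons C1 and C2, and the ring double bond runs between C4 and C8. C4 is bonded to C1, while C8 is bonded to C2 and to a trifluoromethyl group. Two methylene carbons complete the ring between C1 and C2. In both reactions two bonds break, C2-C6 and C1-C6, and no bond forms between atoms that were unbonded. In the drawn product C8-C4 drops to a single bond, C4-C1 and C2-C8 each rise to a double bond, and C6-O7 rises to a triple bond. The varied group sits on C4, an atom next to C1, which loses its bond to C6; C4 itself holds no bond that breaks. Both reactions give two products: carbon monoxide, made up of C6 and O7, and a cyclic diene that keeps the formyl or propyl group on C4 and the trifluoromethyl group on C8.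

No lower barrier is named where the two lie within 1.0 kcal/mol; both levels use one set of geometries, optimised at B3LYP-D3(BJ)/def2-SVP; the barriers are given in electronic energy, in the gas phase; a barrier means, for both members, the height above the reactant at its lowest located minimum.

The formyl member comes to a barrier of 32.6 kcal/mol at B3LYP-D3(BJ)/def2-SVP, the propyl member to one of 35.7 kcal/mol; the formyl member's is the lower by 3.1 kcal/mol.

For the formyl member the barrier at B3LYP-D3(BJ)/def2-TZVP is 29.6 kcal/mol, for the propyl member it is 32.6 kcal/mol; the formyl member's is the lower by 3.0 kcal/mol.

The change from B3LYP-D3(BJ)/def2-SVP to B3LYP-D3(BJ)/def2-TZVP moves the formyl member's barrier by -3.0 kcal/mol and the propyl member's by -3.1 kcal/mol; with its sign, as the propyl member's barrier less the formyl member's, the gap reads +3.1 kcal/mol and then +3.0 kcal/mol: a move of 0.1 kcal/mol.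

Taking the counted pairs of the class together, 320 pairs of 264 reactions, a gap moves by 0.2 kcal/mol in the median where a barrier moves by 3.4 kcal/mol (sizes alone), and by 0.5 kcal/mol or less in eight pairs of ten; of the 131 pairs whose gap is called at B3LYP-D3(BJ)/def2-SVP, the order at B3LYP-D3(BJ)/def2-TZVP is the same in 107, the reverse in none and too close to call in 24; this pair is one of those counted.

As for a further pair of this class, take the gap at B3LYP-D3(BJ)/def2-SVP as the estimate of the gap at B3LYP-D3(BJ)/def2-TZVP, usually to within 0.5 kcal/mol; the barriers themselves move at least twice as far: 3.4 kcal/mol in the median against 0.2 kcal/mol; what is counted is what the change of level does to a pair's gap, not the error of either level.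

The gap of this pair moves by 0.1 kcal/mol, which lies within the 0.5 kcal/mol that covers eight cases of ten; the pair's order holds: the formyl member has the lower barrier at B3LYP-D3(BJ)/def2-SVP and at B3LYP-D3(BJ)/def2-TZVP.

How often such an estimate holds was counted on some computed cases of the class; for further cases it may hold less often.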